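Which bonds have to be made and broken in `C[C:4]([CH:7]=[CH2:6])=[CH2:5].C/[N:1]=[CH:8]/c1ccncc1>>C[C:4]1=[CH:7][CH2:6][N:1](C)[C@H:8](c2ccncc2)[CH2:5]1`? You can read them straight off the labels. C5-C8 and C6-N1 form, and through them a ring of six atoms closes in `C[C:4]1=[CH:7][CH2:6][N:1](C)[C@H:8](c2ccncc2)[CH2:5]1`. Nothing is drawn as breaking outright, but the drawing does show some rearranging: C8-N1 drops to a single bond, C5-C4 drops to a single bond, C7-C6 drops to a single bond, and C4-C7 rises to a double bond.

Now the one change. The diene `[CH2:6]=[CH:7][C:4](=[CH2:5])C` carries a methyl group on C4. In the bromo member the diene is `[CH2:6]=[CH:7][C:4](=[CH2:5])Br`, with bromine on that same atom. The imine `C/[N:1]=[CH:8]/c1ccncc1` stays as it is. Where does the varied group sit? C4 takes part in neither new bond, and it stands next to C5, one end of C5-C8.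

That leaves two open questions for you. What does the swap do to the barrier? And how do the two new bonds stand at each transition state?

One convention for the energies: what follows is electronic energy at ωB97M-V/def2-TZVP on geometries from B3LYP-D3(BJ)/def2-SVP in the gas phase, with each barrier counted from the separated molecules, wherever nothing else is named. Now for the barrier, where going from the bromo member to the methyl member raises the barrier in electronic energy above the separated molecules at ωB97M-V/def2-TZVP//B3LYP-D3(BJ)/def2-SVP in the gas phase by 2.7 kcal/mol, from 20.5 kcal/mol to 23.2 kcal/mol.

Next, the transition states. In both members the reacting atoms form a ring of six atoms, and both structures are exo. How far has each bond come? You need one more convention here: by bond order is meant the Wiberg bond order in the IAO basis, by charge the IAO charge, at B3LYP-D3(BJ)/def2-SVP. Where on the path do you stand? In the calculation, the transition state is early in both members.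

Which bond do you ask about? Take C5-C8, the new bond at the atom next to C4, and set it against C6-N1. Look at the methyl member: at the transition state of the methyl member, C5-C8 is less advanced than C6-N1. Turn to the bromo member, and C6-N1 is further along than C5-C8 at the transition state of the bromo member.

What about the overall progress of the new bonds, the charges on the reacting atoms and the evenness of the bond changes? Here the two members are about the same in the mean share of their change in bond order that the two forming bonds have made, the charge on C5, the charge on C6, the charge on C8, the charge on N1 and the synchronicity, all at the transition state.

Where does the step end? The reaction energy in electronic energy between the separate, relaxed molecules of the two sides at ωB97M-V/def2-TZVP//B3LYP-D3(BJ)/def2-SVP in the gas phase for the bromo member, -33.2 kcal/mol, and that for the methyl member, -33.4 kcal/mol, are about the same.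

One last comparison, for you to set beside the barriers above: the barrier in electronic energy above the separated molecules at B3LYP-D3(BJ)/def2-SVP in the gas phase for the methyl member, 16.1 kcal/mol, is higher than that for the bromo member, 13.7 kcal/mol.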